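`OC(CC1(c2ccc(c(N(C([C@H](c3ccc(cc3)CC)[C@@H](C)C(F)(F)F)=O)C[CH:1]=[CH2:6])[c:2]2)F)CC1)=O`

At the saddle point, how far apart do C1 and C2 stand, and what does it cost to bring them there? The step as drawn is `OC(CC1(c2ccc(c(N(C([C@H](c3ccc(cc3)CC)[C@@H](C)C(F)(F)F)=O)C[CH:1]=[CH2:6])[c:2]2)F)CC1)=O>>CCc1ccc([C@H]([C@@H](C)C(F)(F)F)C(=O)N2C[C@@H:1]([CH2:6])[c:2]3c2c(F)ccc3C2(CC2)CC(=O)O)cc1`. This is a five-membered ring closure by an aryl radical on an allyl group.

The drawing settles part of this and only part. C2 is the radical carbon of the aryl ring. One of its ring neighbours carries the nitrogen; the other carries a cyclopropane carbon with a side chain ending in a carboxylic acid. A fluorine stands on the ring next to the nitrogen-bearing carbon. The nitrogen bears an amide carbonyl group and the allyl group, whose inner alkene carbon is C1 and whose terminal carbon is C6. One bond forms, C1-C2, and no drawn bond breaks. C6-C1 turns into a single bond, and the radical centre moves to C6.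

Drawn structures give neither lengths nor energies. What, then, are the two bonds at the transition state? The computed saddle point has C1-C2 of length 2.31 Å at the transition state, with C6-C1 at 1.34 Å at the transition state. Against what is that second length to be read? The computation yields C6-C1 measuring 1.32 Å at the path's reactant end and C6-C1 measuring 1.48 Å at the end of the path. For the forming bond, the reference is C1-C2 measuring 1.53 Å at the product end.

That leaves the cost. For the energies, values are gas-phase electronic energy, measured from the minimum on the reactant side. The origin of energies and structures is OrbMol v2, which is a neural network potential. How high is the step? Reaching this saddle point takes a barrier of 2.5 kcal/mol. And the energy balance of the ring closure? The calculation finds a -31.6 kcal/mol reaction energy, between the path's two minima. The path began from a single starting conformer. The potential imitates ωB97M-V in def2-TZVPD.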